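`CC(C)C/[C:9](=[CH:4]/[N-:3][N+:7]#[C:10]C)[CH3:2]`

H2-C10 has to be made and H2-C2 has to be broken in the reaction `CC(C)C/[C:9](=[CH:4]/[N-:3][N+:7]#[C:10]C)[CH3:2]>>CC(C)C[C:9](/[CH:4]=[N:3]\[N:7]=[CH:10]\C)=[CH2:2]`. As drawn, from left to right, this step is a [1,6] shift of hydrogen from a methyl group, cis to the dipole on the far carbon of the vinyl group, to the nitrile carbon of an N-vinyl nitrile imine, giving an azine. This shift is one of two rival steps of this nitrile imine, and this calculation does not show it to beat the other, ring closure to a 4H-pyrazole. In the reactant, C2 is a methyl carbon that carries H2 and two other hydrogens, and it is attached to C9. C9 also bears an isobutyl group and is double-bonded to C4, a carbon with one hydrogen. C4 carries N3, the formally negative nitrogen of the dipole, which is joined by a single bond to N7, the formally positive nitrogen. N7 is triply bonded to C10, and C10 bears a methyl group and no hydrogen. The atoms C2, C9, C4, N3, N7 and C10 form a chain of six, and H2 passes from one end of it to the other. C2-C9 rises to a double bond, C9-C4 drops to a single bond, and C4-N3 rises to a double bond. N7-C10 is drawn triple in the reactant and double in the product. The product carries no formal charges: C2 is now a terminal methylene carbon, and C10 bears the former H2 beside its methyl group. Barriers from the reactant at its lowest located minimum, in electronic energy, in the gas phase, on geometries optimised at B3LYP-D3(BJ)/def2-SVP. This step's barrier reads 28.4 kcal/mol at M06-2X/def2-TZVP and 26.6 kcal/mol at ωB97M-V/def2-TZVP, a move by -1.8 kcal/mol. Over 99 steps of the class, computed alike, that change has a median of -1.9 kcal/mol; its middle eight tenths run from -3.8 kcal/mol to -1.4 kcal/mol: this step lies inside that span. Take the barrier at M06-2X/def2-TZVP of a next step computed alike and add the median of its class; the barrier at ωB97M-V/def2-TZVP should lie within 1.9 kcal/mol of that: it held in eight of ten or more of these steps. This step's own barriers, 28.4 kcal/mol at M06-2X/def2-TZVP and 26.6 kcal/mol at ωB97M-V/def2-TZVP, differ by 1.8 kcal/mol; the sum comes to 26.5 kcal/mol with the median, 0.1 kcal/mol away: within the allowance. This step does not belong to the 99 steps counted.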